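The groups at the reacting atoms can be read straight from the drawing: `Fc1ccc([C:8]#[N+:1][CH2-:9])cc1.COB(OC)[C:7]#[CH:6]>>COB(OC)[C:7]1=[CH:6][C:8](c2ccc(F)cc2)=[N:1][CH2:9]1`. The step drawn here, read from left to right, is a 1,3-dipolar cycloaddition of a nitrile ylide to an alkyne.

The left side holds two molecules. The nitrile ylide `[CH2-:9][N+:1]#[C:8]c1ccc(F)cc1` has a chain of three atoms, C8, N1 and C9, with a formal plus charge on N1 and a formal minus charge on C9. C8 carries a para-fluorophenyl ring and is joined to N1 by a triple bond, while C9 is a methylene end with two hydrogens. The alkyne `[CH:6]#[C:7]B(OC)OC` has its triple bond between C6 and C7. C6 is the terminal carbon and carries one hydrogen; C7 carries a boron atom, and that boron holds two methoxy groups.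

The right side holds one molecule, `COB(OC)[C:7]1=[CH:6][C:8](c2ccc(F)cc2)=[N:1][CH2:9]1`, with a five-membered ring of C7, C6, C8, N1 and C9 and no formal charges. Two new bonds close that ring: C8-C6 forms at the aryl end of the ylide, and C9-C7 forms at its methylene end. No pair of atoms bonded on the left is apart on the right. C6-C7 is a double bond in the ring, and the carbon-nitrogen bond beside the aryl group is a double bond there too. C9 is the one saturated ring carbon. C7, with the boron on it, lies between C6 and C9; C8, with the aryl ring on it, lies between C6 and N1.

Reaction energies are differences between the separate, relaxed molecules of the two sides; all energies are electronic energies in the gas phase; only the level of the energy changes: the geometries are those of B3LYP-D3(BJ)/def2-SVP. The reaction energy of this step is -89.2 kcal/mol at B3LYP-D3(BJ)/def2-SVP, -83.3 kcal/mol at B3LYP-D3(BJ)/def2-TZVP: the reaction energy shifts by +5.9 kcal/mol. Over 296 counted steps of this class, the shift has a median of +5.6 kcal/mol, eight of ten from +5.1 kcal/mol to +6.4 kcal/mol; among those counted, this step lies inside that span. As to a further step of the class, add 5.6 kcal/mol to the value at B3LYP-D3(BJ)/def2-SVP, and the result estimates its reaction energy at B3LYP-D3(BJ)/def2-TZVP, with a margin of 0.8 kcal/mol (how far the span above reaches from its median); that margin is on the change of level alone. Worked on this step, -89.2 kcal/mol plus 5.6 kcal/mol makes -83.6 kcal/mol; at B3LYP-D3(BJ)/def2-TZVP the calculation gives -83.3 kcal/mol; the difference, 0.3 kcal/mol, is inside the margin.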